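The reactant `O=C1C[C@H]2[O:7][C@@H:9]12` is a four-membered ring that carries a ketone group, and two of its ring carbons are bridged by the oxygen O7 into a three-membered ring. C9 is one of these two carbons. As drawn it is bonded to the carbonyl carbon, to the other bridged carbon, to O7 and to the hydrogen H9. In the product `[O-]C1=[C+:9][C@H]([OH:7])C1` the oxygen O7 stays on the other bridged carbon and now carries H9 as a hydroxyl group, and C9 keeps only its two carbon neighbours.

Which bonds must change? O7-C9 breaks and C9-H9 breaks, and O7-H9 forms. The three reacting atoms C9, H9 and O7 make up a ring of three atoms at the transition state.

What would one expect from the structures alone? The forecaster reasoned that a C9 left with only two neighbours would be a costly species to make. It reasoned that the reverse step would need almost nothing, so the barrier should lie close to the energy of the reaction itself. The forecaster thought that the hydrogen could not cross to O7 while O7 was still tightly bound to C9. The oxygen was therefore expected to leave C9 before the hydrogen left C9. The forecaster concluded that the two events would be separated along the path, so that the path would run in two stages. The transition state should, for a step that costs so much, be late.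

Two conventions are needed to follow the path. For everything below, energies are given in electronic energy at B3LYP-D3(BJ)/def2-SVP in the gas phase, unless something else is named, and a barrier is counted from the minimum at the reactant end of the path. Also, by bond order is meant the Wiberg bond order in the IAO basis.

Where do the three atoms stand near the reactant end? The thing to look at is the distance from H9 to O7 and the state of the three-membered ring: at 7% of the stretch of the path in which the bonds change the electronic energy at B3LYP-D3(BJ)/def2-SVP in the gas phase is 13.2 kcal/mol above the minimum at the reactant end of the path, with O7-H9 at 2.06 Å (bond order 0.00), C9-H9 at 1.10 Å (0.94), O7-C9 at 1.64 Å (0.83).

Where does the top of the path lie? In the calculation the transition state comes at 69% of the stretch of the path in which the bonds change. On its position, the blind forecast that the transition state would be late holds: judged by how far the bond changes have come, the transition state is late.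

How high is it? The path's own summit corresponds to a barrier in electronic energy above the minimum at the reactant end of the path at B3LYP-D3(BJ)/def2-SVP in the gas phase that comes to 70.2 kcal/mol. A single-point energy on the same geometries yields a barrier in electronic energy above the minimum at the reactant end of the path at ωB97M-V/def2-TZVP//B3LYP-D3(BJ)/def2-SVP in the gas phase that comes to 69.7 kcal/mol. Against that height, the blind forecast of 62.0 kcal/mol for the barrier in electronic energy above the minimum at the reactant end of the path at B3LYP-D3(BJ)/def2-SVP in the gas phase was 8.2 kcal/mol too low.

What does the molecule look like just beyond the top? Here the hydrogen's two contacts and the carbon-oxygen bond of the old three-membered ring deserve a look: at 77% of the stretch of the path in which the bonds change the electronic energy at B3LYP-D3(BJ)/def2-SVP in the gas phase is 69.5 kcal/mol above the minimum at the reactant end of the path, with O7-H9 at 1.05 Å (bond order 0.62), C9-H9 at 1.56 Å (0.24), O7-C9 at 1.79 Å (0.59).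

Do the bonds change in any sequence? The computed midpoints speak to this: O7-C9 is half changed at 65% of the stretch of the path in which the bonds change, and C9-H9 is half changed at 64% of that stretch. For the new bond to oxygen, O7-H9 is half changed at 64% of that stretch. The blind forecast that O7-C9 would change before C9-H9 along the path stays open: the calculation does not settle it.

Last comes the shape of the path as a whole. The forecast that the path would run in two stages does not hold: along the path the bonds change in one stage.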